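The bonds to make in `CC[C:5]#[N+:2][CH2-:8].C[C:4]#[C:6]Br>>CC[C:5]1=[N:2][CH2:8][C:6](Br)=[C:4]1C` are C5-C4 and C8-C6, and no bond has to break outright. Take the left side atom by atom. In `[CH2-:8][N+:2]#[C:5]CC`, C5 carries the ethyl group and is triply bonded to N2, N2 bears the formal plus charge, and C8 is a methylene end with the formal minus charge, singly bonded to N2. The two formal charges cancel, so the molecule as a whole is neutral. The other reactant, `C[C:4]#[C:6]Br`, is an alkyne: C4 carries a methyl group, C6 carries the bromine, and the triple bond runs between these two carbons.

Each end of the three-atom chain has to meet one end of the alkyne. As drawn, C5 meets C4 and C8 meets C6. That places the ethyl-bearing carbon beside the methyl-bearing carbon, and the methylene carbon beside the bromine-bearing carbon.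

Now count the atoms in `CC[C:5]1=[N:2][CH2:8][C:6](Br)=[C:4]1C`: C5, N2, C8, C6 and C4 make a five-membered ring. C4-C6 drops to a double bond. The triple bond between C5 and N2 also ends up as a double bond, now inside the ring. C8 is a ring methylene with N2 and C6 as its neighbours, and it is the one ring atom that carries hydrogen. The formal charges are gone from the drawing. The bromine stays on C6, the methyl group on C4 and the ethyl group on C5, so all three substituents keep their places. The ring holds two double bonds, one carbon-nitrogen and one carbon-carbon, linked through the new C5-C4 bond. Both new bonds join carbon to carbon. What remains is the cost of bringing these ends into bonding range.

Energies are electronic, at B3LYP-D3(BJ)/def2-SVP; the barrier is counted from the complex of the two partners; each number in a solvent rests on single points at the gas-phase geometries and is set against the gas phase; 0.5 kcal/mol or less counts as about the same. The calculation finds a barrier of 12.3 kcal/mol in the gas phase for this step. C4 and C6 are the two alkyne carbons that take part in the new bonds. Acetonitrile lowers the barrier by 0.3 kcal/mol in the conductor-like model and lowers it by 0.8 kcal/mol in SMD: the first counts as about the same as in the gas phase. Toluene lowers the barrier by 0.2 kcal/mol in the conductor-like model and lowers it by 0.5 kcal/mol in SMD: both count as about the same as in the gas phase. Between the two solvents in the conductor-like model the barrier differs by 0.1 kcal/mol, which counts as about the same. By charge is meant the IAO charge. The labelled atoms are C5, N2 and C8 of the ethyl-bearing chain and C4 and C6 of the alkyne, and at them C5-C4 and C8-C6 form and C4-C6 drops to a double bond. The labelled atoms bear about as much charge, whatever its sign, at the transition state as at the reactant end of the path. In every 100 steps computed alike whose labelled atoms bear about as much charge, signs aside, at the transition state, acetonitrile in the conductor-like model lowers the barrier in 54, raises it in 13 and leaves it about the same in 33: this step belongs to the 33 with about the same barrier; in SMD acetonitrile lowers this step's barrier.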